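`CC(C)(C)O[C:8](=[CH2:1])[CH-:3][N+:2](C)=[CH2:6]`

Step as drawn, with a tert-butoxy group on C8 and a methyl group on N2: `CC(C)(C)O[C:8](=[CH2:1])[CH-:3][N+:2](C)=[CH2:6]>>CC(C)(C)O[C:8]1=[CH:3][N:2](C)[CH2:6][CH2:1]1`.

The step drawn here, read from left to right, is a 1,5-electrocyclisation of a C-vinyl azomethine ylide.

On the left is an open chain of five heavy atoms, C1, C8, C3, N2 and C6, neutral overall, with a formal minus charge on C3 and a formal plus charge on N2. C8 and C1 are the vinyl part: C1 is a methylene end, double-bonded to C8, and C8 holds the oxygen of the tert-butoxy group. C3 bears one hydrogen and links C8 to N2. N2 has a double bond to the second methylene end, C6.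

On the right is a five-membered ring holding one nitrogen, with no formal charges anywhere. C6-C1 is the new bond, and it closes the ring. No link between two atoms is gone altogether. N2-C6 drops to a single bond. C8-C1 drops to a single bond as well. C3-C8 rises to a double bond, whose C8 end holds the tert-butoxy oxygen and whose C3 end is attached to N2. C1 and C6 are now neighbouring ring methylene carbons.

All energies are electronic energies in the gas phase; the two levels differ in how the energy is computed, not in the structures: the geometries are those of B3LYP-D3(BJ)/def2-SVP; a reaction energy is the difference between the reactant and the product, each at its lowest located minimum.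

This step's reaction energy is -35.6 kcal/mol at B3LYP-D3(BJ)/def2-SVP and -32.8 kcal/mol at B3LYP-D3(BJ)/def2-TZVP; that is a shift of +2.8 kcal/mol.

In this class, with 124 steps counted, the same change of level shifts the reaction energy by +2.9 kcal/mol in the median, by +2.3 kcal/mol to +3.9 kcal/mol in eight of ten; this step is among those counted and lies inside that span.

As to a further step of the class, the reaction energy at B3LYP-D3(BJ)/def2-TZVP is estimated as the one at B3LYP-D3(BJ)/def2-SVP plus 2.9 kcal/mol, give or take 1.0 kcal/mol, as far as that span reaches from the median; what the margin covers is the shift's spread among the counted steps, not the error of either level.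

On this step: -35.6 kcal/mol plus 2.9 kcal/mol gives -32.7 kcal/mol, where B3LYP-D3(BJ)/def2-TZVP gives -32.8 kcal/mol, 0.1 kcal/mol away, inside the margin.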